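Question: for the cycloaddition `Br[C:5]([CH:1]=[CH2:2])=[CH2:8].COC(=O)[C:9](Cl)=[CH2:4]>>COC(=O)[C@:9]1(Cl)[CH2:2][CH:1]=[C:5](Br)[CH2:8][CH2:4]1`, how high is the barrier, how long are the two forming bonds at the saddle point, and where on the path does that saddle point lie?

The forecaster could see the two drawn reactants, the drawn product, the bonds that change, the level of theory and the medium. It could see no energy, no length and no bond order from the calculation. The drawings themselves say this much. Partner A is `[CH2:2]=[CH:1][C:5](=[CH2:8])Br`, which bears C1, C2, C5 and C8, and partner B is `[CH2:4]=[C:9](Cl)C(=O)OC`, which bears C4 and C9. In partner A the bromine sits on C5, which is joined to C1 and to the methylene end C8, while C2 is the other methylene end. In partner B the chlorine and the ester group both sit on C9, and C4 is an unsubstituted methylene end. C2-C9 forms and C8-C4 forms, so a ring of six carbons closes in the product. C1-C5 rises to a double bond. C2-C1 drops to a single bond, C5-C8 drops to a single bond and C9-C4 drops to a single bond.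

The forecaster reasoned that chlorine and ester would pull electron density out of the alkene of partner B, so that C4 should be the carbon readiest to accept electrons. It reasoned that the bromine on C5 would push the donor character of partner A toward C8. From this the forecaster expected C8-C4 to be the shorter of the two new bonds at the saddle point, and it expected C2-C9 to stay clearly longer. For the barrier, the forecaster argued that the two groups on C9 should make partner B a good reaction partner, while the bromine was thought to deactivate partner A mildly. The forecaster concluded that the saddle point would come early, since both new bonds should still be long and the double bonds should keep their character.

Now the optimised saddle point, where the reacting atoms form a ring of six atoms in the endo arrangement, with the ester carbonyl group s-cis to the C9-C4 double bond. At the substituted carbon of partner B it has C2-C9 measuring 2.61 Å at the transition state, against C2-C9 measuring 1.53 Å at the product end of the path. The blind forecast of 2.48 Å for C2-C9 at the transition state is 0.13 Å shorter than the calculated value and counts as a hit. At the methylene end of partner B the geometry shows C8-C4 measuring 2.02 Å, against C8-C4 measuring 1.54 Å at the product end of the path. On this second distance, the blind forecast of 2.10 Å for C8-C4 at the transition state is 0.08 Å longer than the calculated value and counts as a hit.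

How far has the bonding come at this point? A word on definitions is needed here: charges are IAO charges and bond orders are Wiberg bond orders in the IAO basis, at B3LYP-D3(BJ)/def2-SVP. By this count C2-C9 has made 20% of its change in bond order at the transition state, and C8-C4 has made 48% of its change in bond order. On average the two forming bonds stand at 34% of their change in bond order. Among the former double bonds, the calculation finds a C2-C1 bond order of 1.62, a C5-C8 bond order of 1.43 and a C9-C4 bond order of 1.44. The bond between them stands at a C1-C5 bond order of 1.30. As to the place of the saddle point on the path, the blind forecast that the transition state would be early holds: the saddle point is early.

There remains the height. The convention for the energies is as follows: unless something else is named, an energy here is an electronic energy with zero-point energy at ωB97M-V/def2-TZVP on geometries from B3LYP-D3(BJ)/def2-SVP in the gas phase, and a barrier is counted from the separated molecules. The product side lies at a reaction energy of -45.5 kcal/mol in electronic energy with zero-point energy between the separate, relaxed molecules of the two sides at ωB97M-V/def2-TZVP//B3LYP-D3(BJ)/def2-SVP in the gas phase. The climb to the saddle point comes out as a barrier of 18.2 kcal/mol in electronic energy with zero-point energy above the separated molecules at ωB97M-V/def2-TZVP//B3LYP-D3(BJ)/def2-SVP in the gas phase. The blind forecast of 18.5 kcal/mol for the barrier in electronic energy with zero-point energy above the separated molecules at ωB97M-V/def2-TZVP//B3LYP-D3(BJ)/def2-SVP in the gas phase lies 0.3 kcal/mol over the calculated value and counts as a hit.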